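In `CC[C+:1]([CH:4]=[CH2:3])[C:5](OC)=[CH2:6]>>CC[C:1]1=[C:5](OC)[CH2:6][CH2:3][CH+:4]1`, the carbon C1 holds the formal positive charge and bears an ethyl group. Next to it on one side stands C5, which bears a methoxy group and is joined to the methylene end C6 by a double bond. Next to it on the other side stands C4, which bears one hydrogen and is joined to the methylene end C3 by a double bond. The reactant is therefore an open chain of five carbons, running C3, C4, C1, C5, C6, with the ethyl group on its middle atom and the methoxy group on one of the two atoms flanking that middle atom. The two chain ends, C3 and C6, each carry two hydrogens and no substituent, and the only oxygen of the molecule lies in the methoxy group, attached to C5. The product on the right is a five-membered carbocycle that keeps both groups, the ethyl group on C1 and the methoxy group on C5. As drawn, from left to right, this step is a 4 pi electrocyclic ring closure of a pentadienyl cation. Reading the two sides against each other, the two ends of the chain become bonded: C3-C6 forms, and this is the one new bond of the step. Nothing breaks outright: every pair of atoms joined in the reactant is still joined in the product. C3-C4 drops to a single bond, and C5-C6 drops to a single bond. The ring then runs C1, C5, C6, C3, C4 and back to C1, with C3 and C6 as its two adjacent methylene groups. As drawn, the product has its double bond between the carbon bearing the ethyl group and the carbon bearing the methoxy group. The formal positive charge stands on C4, which still bears its one hydrogen and lies in the ring between C1 and C3. The ethyl group and the methoxy group keep their places throughout, and their own bonds are the same on both sides of the drawn reaction. At B3LYP-D3(BJ)/def2-SVP in the gas phase: electronic energies, counted from the minimum at the reactant end of the path; a bond's progress is the share made of its change in Wiberg bond order between the path's two ends. The barrier comes to 4.0 kcal/mol, the reaction energy to -40.2 kcal/mol. The saddle point has C3-C6 at 2.44 Å (bond order 0.32). At the saddle point the forming bond has come 24% of its way; its class, 180 steps computed alike, has a median of 29%, with eight of ten from 21% to 43%: this step lies inside that span. Of these steps the half with a reaction energy of -21.1 kcal/mol or under has its saddle points at a median of 25%, the other half at 38%: in this class the bonds have come less far at the saddle points of the more downhill steps; this step is of the more downhill half. Its class beside two others computed alike, in the order of their median reaction energies; each gives that median and the median of how far the bonds have come at the saddle points: 382 steps of the kind a 1,3-dipolar cycloaddition of a nitrile sulfide to an alkyne: -75.1 kcal/mol, 18%; this step's own class, 180 steps: -21.1 kcal/mol, 29%; 198 steps of the kind a retro-Diels-Alder loss of an alkyne from a 7-oxanorbornadiene to a furan: +11.1 kcal/mol, 60%. On a next step of this step's class allow for 14 points to either side of the class's median: eight of ten or more of its steps lie within that; less far the more downhill that next step is.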